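`Fc1ccccc1[C:8]#[N+:9][O-:3].C[C:5]#[C:6]C>>C[c:5]1[c:8](-c2ccccc2F)[n:9][o:3][c:6]1C`

`CC(C)[C:8]#[N+:9][O-:3].C[C:5]#[C:6]C>>CC(C)[c:8]1[n:9][o:3][c:6](C)[c:5]1C`

Taken from left to right as drawn, each of the two reactions is a 1,3-dipolar cycloaddition of a nitrile oxide to an alkyne.

One group separates the two reactions: the 2-fluorophenyl member carries a 2-fluorophenyl ring on C8, and the isopropyl member carries an isopropyl group in that place. The left-hand side of each holds two molecules. One is the nitrile oxide, with C8 triply bonded to N9 and N9 bonded to O3; N9 bears a positive formal charge and O3 a negative one. The other is the alkyne, with a triple bond C5-C6 and a methyl group on each of those two atoms. The right-hand side of each holds one molecule, a five-membered ring of C8, N9, O3, C6 and C5, with no formal charges. In both members, the right-hand side has two bonds that the left-hand side has not: C8-C5 and O3-C6. The drawing breaks no bond; C8-N9 and C5-C6, triple on the left-hand side, are ring bonds on the right-hand side. The changed group sits directly on C8, an atom whose bonds change, on both sides of each reaction. In the 2-fluorophenyl member the fluorine stands further off, on the ring carbon next to the one attached to C8.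

Structures are not part of the comparison: reactants and products are those of B3LYP-D3(BJ)/def2-SVP, and so are the harmonic frequencies; only the kind of energy changes; level and medium stay B3LYP-D3(BJ)/def2-SVP and the gas phase; which member has the lower, that is the more negative, reaction energy is said only for differences above 1.0 kcal/mol; a reaction energy is, for both members, the difference between the separate, relaxed molecules of the two sides, left-hand side subtracted from right-hand side; the conditions behind a free energy are an ideal gas at 1 atm for each molecule, and 298.15 K; two molecules end as one in both reactions: translation and rotation are given up for vibration, a loss of entropy that the free energy counts and the electronic energy does not.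

The 2-fluorophenyl member has a reaction energy of -78.6 kcal/mol in electronic energy, the isopropyl member one of -79.1 kcal/mol, 0.5 kcal/mol from each other: no lower member is named.

The 2-fluorophenyl member's reaction energy in free energy amounts to -60.4 kcal/mol, the isopropyl member's to -61.6 kcal/mol; the two differ by 1.2 kcal/mol, with the isopropyl member the lower.

On paper, the isopropyl member's reaction forwards and the 2-fluorophenyl member's backwards add up to an exchange, whose energy is the isopropyl member's reaction energy less the 2-fluorophenyl member's.

The step from electronic energy to free energy changes the reaction energy of the 2-fluorophenyl member by +18.2 kcal/mol and that of the isopropyl member by +17.5 kcal/mol; the difference between the two changes by 0.7 kcal/mol, from -0.5 kcal/mol to -1.2 kcal/mol.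

In this class, where 245 pairs of 172 reactions are counted, by size, reaction energies shift by 17.8 kcal/mol in the median and differences change by 0.7 kcal/mol; eight in ten differences change by no more than 1.3 kcal/mol; of 156 pairs with a lower member in electronic energy, that member is still the lower in free energy in 143, the other one in none, and the call is too close in 13; this pair is one of the pairs counted for the class.

If a pair is a new one of this class, no correction is applied: the difference in electronic energy is taken over in free energy, and eight times out of ten that misses by 1.3 kcal/mol or less; the ranking is kept in 143 of 156 ranked pairs; a difference changes by 0.7 kcal/mol in the median, a reaction energy on its own shifts by 17.8 kcal/mol: at least twice as much; the accuracy of the harmonic treatment is not what these counts test.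

Held against that rule, this pair's difference changes by 0.7 kcal/mol, within the rule's 1.3 kcal/mol; in electronic energy no lower member can be named, while in free energy the isopropyl member lies lower.

How often such an estimate holds was counted on some computed cases of the class; for further cases it may hold less often.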